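In `CC(=O)N(C)[C@@H]1C[C@@H:2]2[C:4](=O)[O:8][C@H:3]1[CH:7]=[CH:1]2>>O=[C:4]=[O:8].CC(=O)N(C)[C@@H]1C[CH:2]=[CH:1][CH:7]=[CH:3]1` the left side is one bicyclic molecule, and the groups at its reacting atoms can be read off as drawn. C2 bears the carbonyl carbon C4, the alkene carbon C1, a ring methylene group and one hydrogen. C3 bears the ring oxygen O8, the alkene carbon C7, a ring carbon that carries a nitrogen, and one hydrogen. That nitrogen bears a methyl group and an acetyl group, so this substituent stands on the neighbour of C3. The methylene group links the same ring carbon to C2.

As drawn, from left to right, this step is a retro-Diels-Alder loss of carbon dioxide from the bicyclic adduct of a 2-pyrone and an alkene.

How is the reactant built? Three bridges join C2 and C3. C4 and O8 make up the ester bridge, and C4 also holds a carbonyl oxygen. C1 and C7 make up the alkene bridge, with a double bond between them. The methylene group and the nitrogen-bearing carbon make up the saturated bridge. Each bridge has two atoms, so every ring of the bicycle has six members.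

What leaves, and what stays? The ester bridge leaves as `O=[C:4]=[O:8]`, carbon dioxide, which holds C4, O8 and the former carbonyl oxygen. Behind it stays `CC(=O)N(C)[C@H]1C=CC=CC1`, a six-membered ring of carbon atoms that still carries the nitrogen with its methyl and acetyl groups.

Which bonds break? Two do: C2-C4 and C3-O8. The drawing has no new link between atoms that were apart in the reactant.

What becomes of the bonds that remain at these atoms? C2-C1 rises to a double bond. C7-C3 rises to a double bond. C1-C7 drops to a single bond. O8-C4 rises to a double bond. So C2, C1, C7 and C3 end as a chain of four carbons with alternating double and single bonds inside the ring, and C4 ends with a double bond to each of its two oxygens. In the product, C2 and C3 each hold one hydrogen, and the methylene group and the nitrogen-bearing carbon remain their ring neighbours.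

Where on its path does the saddle point of this step lie, and where does it stand among the steps of its class?

Energies are electronic, at B3LYP-D3(BJ)/def2-SVP in the gas phase, counted from the minimum at the reactant end of the path; how far a bond has come means the share made of its change in Wiberg bond order between the path's two ends. The step has a barrier of 32.3 kcal/mol and a reaction energy of -8.7 kcal/mol. The saddle point has C2-C4 at 1.76 Å (bond order 0.61) and C3-O8 at 2.26 Å (bond order 0.24).

At the saddle point the two breaking bonds have come 54% of their way on the mean; its class, 246 steps computed alike, has a median of 54%, with eight of ten from 53% to 55%: this step lies at that median. Up to a reaction energy of -9.5 kcal/mol, their median, these steps make up the more downhill half, with saddle points at a median of 54%; the other half at 54%: within a point of each other: in this class the two halves do not part; this step is of the less downhill half. The 167 classes computed alike, cut in three by their median reaction energies: in the most downhill third (-107.9 kcal/mol to -35.0 kcal/mol) the classes' saddle points lie at a median of 26%, in the middle third at 39%, in the third at the uphill end (-7.8 kcal/mol to +38.4 kcal/mol) at 51%; this step's class, at -9.5 kcal/mol, is of the middle third; for related steps textbooks know this direction, the more downhill the earlier the saddle point, as the Hammond postulate.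

In 0 of every 100 steps of this step's class the bond that stands in C2-C4's place is further along at the saddle point than the one in C3-O8's, in 100 the other way round; in 0 the two are level or no call can be made; in this step C3-O8 is the further along. On a next step of this step's class allow for one point to either side of the class's median: eight of ten or more of its steps lie within that. B3LYP-D3(BJ)/def2-SVP puts this step's barrier too low: on the same geometries ωB97M-V/def2-TZVP gives 40.2 kcal/mol.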